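`C/[CH:5]=[N:4]\[C:1](N)=[CH:6]\C`

Which bonds have to be made and broken between C5, C6, C1 and N4 in `C/[CH:5]=[N:4]\[C:1](N)=[CH:6]\C>>C[CH:5]1[N:4]=[C:1](N)[CH:6]1C`? The steps classed with this one are steps that start from one molecule, taken from a public data set and computed anew; they share one pattern of bonds with it: a carbon-carbon bond forms, a carbon-nitrogen single bond becomes a double bond, a carbon-carbon double bond becomes a single bond and a carbon-nitrogen double bond becomes a single bond. The class takes in which changing bonds share an atom and leaves out all else in a structure; in size the members go up to 10 non-hydrogen atoms. The reactant is one open chain. Its backbone is a methyl group, then C5, N4, C1 and C6, then a further methyl group. C5 bears one hydrogen and the methyl group at its end of the chain, and a double bond joins it to N4. N4 bears no hydrogen and has a single bond to C1. C1 carries an amino group, and a double bond joins it to C6. C6 bears one hydrogen and the other methyl group. C5 and C6 stand at the two ends of this stretch of four atoms, and the reactant has no bond between them. The answer to the question is four changes of bonding in the same step. C5-C6 forms as the one new bond. C1-C6 drops to a single bond. C1-N4 rises to a double bond. C5-N4 drops to a single bond. The new bond closes a four-membered ring in the product, where C1, with its amino group, is the one ring carbon that has a double bond, and C5 and C6 each bear one hydrogen and one methyl group. B3LYP-D3(BJ)/def2-SVP, gas phase, for energies, geometries and harmonic frequencies alike; in this class one molecule passes through the saddle point, and both barriers count from the minimum at the reactant end of the path. At absolute zero the vibrations still hold energy, the zero-point energy; its change up to the saddle point corrects the electronic barrier. In electronic energy the barrier is 34.0 kcal/mol, with zero-point energy 33.4 kcal/mol: this step's correction comes to -0.6 kcal/mol. In the 190 steps counted for this class the median correction is -0.9 kcal/mol, four in five from -1.7 kcal/mol to -0.4 kcal/mol; this step's correction lies inside that range. An estimate for a further step of the class: its electronic barrier with 0.9 kcal/mol taken off, give or take 0.8 kcal/mol; at least four counted steps in five bear that out. Checked on this step itself: 33.1 kcal/mol from the rule, 33.4 kcal/mol from the calculation, a distance of 0.3 kcal/mol, inside the margin.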